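Question: follow the step `C/[N:7]=[N+:8](\C)[N-:9]C.N#CC[CH:3]=[CH2:1]>>C[N:7]1[N:8](C)[N:9](C)[C@@H:3](CC#N)[CH2:1]1` along its path from the reactant end to the product end, and state how high its barrier is and where its transition state lies.

Answer: the azimine is a chain of three nitrogen atoms, N7, N8 and N9, and each of the three carries a methyl group. N8 bears the formal positive charge, N9 bears the formal negative charge, and N7 is joined to N8 by a double bond. In the alkene, C3 carries the cyanomethyl group and C1 is a methylene end, with C1-C3 as the double bond. The cyano group stands one carbon away from C3.

As drawn, from left to right, this step is a 1,3-dipolar cycloaddition of an azimine to an alkene.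

Two bonds form, N7-C1 and N9-C3, and they join the two ends of the nitrogen chain to the two alkene carbons. C1-C3 drops to a single bond, and N7-N8 drops to a single bond. The product `C[N:7]1[N:8](C)[N:9](C)[C@@H:3](CC#N)[CH2:1]1` has a ring of five atoms, three of nitrogen and two of carbon, with a methyl group on each nitrogen, the cyanomethyl group on one ring carbon and no formal charge. The path in the calculation is the endo one, with the cyanomethyl group as reference.

Two conventions apply from here on. Throughout, barriers are counted from the complex of the two partners; unless something else is named they are given in electronic energy, in the gas phase, at B3LYP-D3(BJ)/def2-SVP. Likewise, by bond order is meant the Wiberg bond order in the IAO basis.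

Where does the transition state lie? The transition state lies at 52% of the stretch of the path in which the bonds change. At N7-C1 and N9-C3 the calculation finds that at 51% of the stretch of the path in which the bonds change the electronic energy at B3LYP-D3(BJ)/def2-SVP in the gas phase is 21.2 kcal/mol above the complex of the two partners, with N7-C1 at 2.06 Å (bond order 0.44), N9-C3 at 2.14 Å (0.39).

How high is the barrier of the step? The step has a barrier in electronic energy above the complex of the two partners at B3LYP-D3(BJ)/def2-SVP in the gas phase that comes to 21.2 kcal/mol. Beside it stands a barrier in electronic energy above the complex of the two partners at ωB97M-V/def2-TZVP//B3LYP-D3(BJ)/def2-SVP in the gas phase that comes to 24.1 kcal/mol.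

How far have the bond changes come at the transition state? Judged by how far the bond changes have come at the transition state, 44% on average (under 40% early, over 60% late), the transition state is central; the per cent of the stretch says where it lies on the way, which is another measure. Along the path the bonds change in one stage.

Then look again at N7-C1 and N9-C3: at 75% of the stretch of the path in which the bonds change the electronic energy at B3LYP-D3(BJ)/def2-SVP in the gas phase is 12.2 kcal/mol above the complex of the two partners, with N7-C1 at 1.79 Å (bond order 0.77), N9-C3 at 1.88 Å (0.70). At 75% of that stretch the path is not yet at its end: the energy there lies 33.7 kcal/mol above the minimum at the product end of the path. The step comes out with a -21.5 kcal/mol reaction energy in electronic energy between the minima at the two ends of the path at B3LYP-D3(BJ)/def2-SVP in the gas phase.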